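In `Fc1ccc([N:1]=[N+:6]=[N-:2])cc1.C[C:9]#[C:4]C=O>>C[c:9]1[n:1](-c2ccc(F)cc2)[n:6][n:2][c:4]1C=O` the bonds to be made are N1-C9 and N2-C4. The step drawn here, read from left to right, is a 1,3-dipolar cycloaddition of an azide to an alkyne.

On the left stand two molecules. The azide `[N-:2]=[N+:6]=[N:1]c1ccc(F)cc1` is a chain of three nitrogen atoms attached through N1 to a benzene ring, and that ring carries fluorine at the position opposite N1. In this chain the middle atom N6 has a formal positive charge and the terminal atom N2 a formal negative one. The alkyne `C[C:9]#[C:4]C=O` is an open chain of four carbons: C9 carries a methyl group and C4 carries a formyl group. On the right stands one molecule, the triazole `C[c:9]1[c:4](C=O)[n:2][n:6][n:1]1-c1ccc(F)cc1`, with a ring of five atoms in the sequence N1, N6, N2, C4, C9 and with no formal charge. Nothing is drawn as breaking outright: C9-C4 is a triple bond on the left, N1-N6 and N6-N2 are double bonds there, and on the right all three are bonds of the ring. The new bond N1-C9 joins the nitrogen that bears the fluorinated ring to the carbon that bears the methyl group. The new bond N2-C4 joins the bare terminal nitrogen to the carbon that bears the formyl group.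

The comparison is of electronic energies in the gas phase; both levels are run on one set of geometries, from B3LYP-D3(BJ)/def2-SVP; by reaction energy is meant the difference between the separate, relaxed molecules of the two sides. This step's reaction energy reads -72.5 kcal/mol at M06-2X/def2-TZVP and -76.5 kcal/mol at ωB97M-V/def2-TZVP: a shift of -4.0 kcal/mol. Over 427 counted steps of this class, the same change of level shifts the reaction energy by -3.5 kcal/mol in the median, by -4.5 kcal/mol to -3.1 kcal/mol in eight of ten; among those counted, this step lies inside that span. For a further step in this class, the reaction energy at ωB97M-V/def2-TZVP is estimated as the one at M06-2X/def2-TZVP less 3.5 kcal/mol, usually to within 1.0 kcal/mol (how far the span above reaches from its median); what the margin covers is the shift's spread among the counted steps, not the error of either level. For this step the rule yields -72.5 kcal/mol less 3.5 kcal/mol, that is -76.0 kcal/mol; the value computed at ωB97M-V/def2-TZVP is -76.5 kcal/mol; 0.5 kcal/mol apart, inside the margin.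

How often such an estimate holds was counted on some computed cases of the class; for further cases it may hold less often.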